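Which bonds change in the step `C[C:1]1=[C:3](c2ccccc2Cl)[N:2](C)[C:5](=[O:9])[C:8]1=O>>C[C:1](/[C:3](c1ccccc1Cl)=[N:2]/C)=[C:8]=O.[C-:5]#[O+:9]`, and what barrier does the calculation give for it? The step drawn here, read from left to right, is a loss of carbon monoxide from a pyrrole-2,3-dione to an imidoylketene. Two bonds have to break, N2-C5 and C5-C8, and no bond has to form between atoms that were apart. Both of these bonds belong to C5, the atom that carries O9. The reactant `C[C:1]1=[C:3](c2ccccc2Cl)[N:2](C)[C:5](=[O:9])[C:8]1=O` is a five-membered ring of C1, C3, N2, C5 and C8. C1 carries a methyl group and is double-bonded to C3. C3 carries a phenyl ring with a chlorine on the carbon next to the point of attachment, and it is single-bonded to N2. N2 carries a methyl group and is bonded to the carbonyl carbon C5, which makes it an amide nitrogen. C5 bears O9 as its carbonyl oxygen and is single-bonded to C8. C8 is another carbonyl carbon, with an unlabelled oxygen, and it is bonded to C1 on the other side. The two carbonyl groups therefore stand next to each other in the ring. In the product `C/[N:2]=[C:3](/[C:1](C)=[C:8]=O)c1ccccc1Cl` the ring is gone. N2-C3 rises to a double bond, giving an imine whose carbon C3 keeps the aryl ring and whose nitrogen N2 keeps its methyl group. C8-C1 rises to a double bond, giving a ketene unit in which C8 bears its oxygen and C1 its methyl group. C1-C3 drops to a single bond and links the two units. The other product `[C-:5]#[O+:9]` is carbon monoxide: C5-O9 rises to a triple bond, and C5 bears nothing else. On geometries from B3LYP-D3(BJ)/def2-SVP throughout: electronic energies in the gas phase, with barriers from the reactant at its lowest located minimum. +0.1 kcal/mol: by so much this step's barrier moves from M06-2X/def2-TZVP, 47.4 kcal/mol, to ωB97M-V/def2-TZVP, 47.5 kcal/mol. Eight of ten of the 176 steps of its class computed alike show a move between -0.3 kcal/mol and +0.5 kcal/mol, with a median of +0.1 kcal/mol: this step lies inside that span. A small median move, +0.1 kcal/mol: what counts on a next step of this class computed alike is the allowance, 0.4 kcal/mol around the barrier at M06-2X/def2-TZVP with the median added: it held in eight of ten or more of these steps. For this step the sum is 47.5 kcal/mol and the barrier at ωB97M-V/def2-TZVP 47.5 kcal/mol: 0.0 kcal/mol apart, within the allowance; taken as it is, the barrier at M06-2X/def2-TZVP misses that at ωB97M-V/def2-TZVP by 0.1 kcal/mol; this step is one of the 176 steps counted.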